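`CC(C)(C)O[CH2:5]/[CH:4]=[CH:7]\[CH:1]=[CH:10]/[CH:6]=[CH2:9]>>CC(C)(C)O/[CH:5]=[CH:4]/[CH:7]=[CH:1]\[CH:10]=[CH:6]/[CH3:9]`

`NC(=O)[CH2:5]/[CH:4]=[CH:7]\[CH:1]=[CH:10]/[CH:6]=[CH2:9]>>NC(=O)/[CH:5]=[CH:4]/[CH:7]=[CH:1]\[CH:10]=[CH:6]/[CH3:9]`

Each of the two reactions drawn here, read from left to right, is a [1,7]-sigmatropic hydrogen shift.

Both reactions share one chain of seven carbons, read from C5 through C4, C7, C1, C10 and C6 to C9. In each reactant C5 is a saturated carbon with two hydrogens, one of them H5, and C9 is a methylene end; the drawn double bonds between them are C4-C7, C1-C10 and C6-C9, a conjugated triene. H5 passes from C5 to the opposite end of the chain: the bond H5-C9 forms and the bond H5-C5 breaks. In the same step C5-C4, C7-C1 and C10-C6 each rise to a double bond, while C4-C7, C1-C10 and C6-C9 each drop to a single bond. The one group that is changed stands on C5, an atom that loses a bond to hydrogen and gains a double bond. In the tert-butoxy member C5 bears the oxygen of a tert-butoxy group; in the carbamoyl member it bears the carbonyl carbon of a primary amide group. Neither group forms or breaks a bond in the drawn reaction. Each product is again a conjugated triene, with a methyl end at C9 that holds H5, and with C5 as a doubly bonded carbon that keeps one hydrogen and its group.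

One set of geometries, from B3LYP-D3(BJ)/def2-SVP, serves both kinds of energy, and the harmonic frequencies come from there too; the level B3LYP-D3(BJ)/def2-SVP and the gas phase hold for every barrier here; a barrier means, for both members, the height above the reactant at its lowest located minimum; gaps of 1.0 kcal/mol or less are left uncalled; to get the zero-point-corrected energy, the harmonic vibrations' zero-point energy is added to the electronic energy. In electronic energy the barrier is 16.8 kcal/mol for the tert-butoxy member and 18.9 kcal/mol for the carbamoyl member, a gap of 2.1 kcal/mol with the tert-butoxy member as the lower. The tert-butoxy member's barrier stands at 14.1 kcal/mol and the carbamoyl member's at 16.1 kcal/mol in the zero-point-corrected energy; the tert-butoxy member's is the lower by 2.0 kcal/mol. From electronic energy to the zero-point-corrected energy the tert-butoxy member's barrier moves by -2.7 kcal/mol and the carbamoyl member's by -2.8 kcal/mol; taken as the carbamoyl member's barrier less the tert-butoxy member's, the gap is +2.1 kcal/mol in electronic energy and +2.0 kcal/mol in the zero-point-corrected energy, a move of 0.1 kcal/mol. Over 164 counted pairs, made of 66 reactions of this class, barriers move by 2.6 kcal/mol in the median, gaps by 0.1 kcal/mol, each taken without its sign; in eight of ten pairs the gap moves by 0.2 kcal/mol at most; 102 of the pairs have a gap that is called in electronic energy: in the zero-point-corrected energy the order is kept in 97 of these, turned round in none and too close to call in 5; the count holds this pair too. Turning to a further pair of the class, the gap in the zero-point-corrected energy is estimated as the gap in electronic energy, plus or minus 0.2 kcal/mol in eight cases of ten; the barriers themselves move at least twice as far: 2.6 kcal/mol in the median against 0.1 kcal/mol; none of these numbers says how accurate the harmonic treatment is. Here the gap moves by 0.1 kcal/mol and so lies within the 0.2 kcal/mol that eight of ten keep; the tert-butoxy member has the lower barrier in electronic energy and in the zero-point-corrected energy alike: the order holds.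

How often such an estimate holds was counted on some computed cases of the class; for further cases it may hold less often.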